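The forecaster could see two structures and the list of bonds that change, and it could see no number of the calculation. The reaction in question is `[H]/N=[C:1](/C)[CH2:7]/[CH:4]=[N:8]\C>>[H]/N=[C:1](/C)[N:8](C)[CH:4]=[CH2:7]`. In the reactant C1 carries a methyl group and an imine nitrogen bearing hydrogen, and it is joined to the methylene carbon C7. C7 is joined to C4, and C4 is doubly bonded to N8, which carries the second methyl group. In the product C1 is bonded to N8, while C4 and C7 make up a vinyl group on that same nitrogen. Read off the drawing, N8-C1 forms, C1-C7 breaks, C4-C7 rises to a double bond and N8-C4 drops to a single bond. The carbon C1 has thus moved from one end of a three-atom unit to the other.

The forecaster pictured a compact cyclic arrangement of C1, C7, C4 and N8. It reasoned that the pi system at C1 and a lone pair developing on N8 would take part in the shift. The forecaster argued that a purely sigma crossing would be much harder. The forecaster judged that a four-centre geometry with a partly broken carbon-carbon single bond would be costly, and it reasoned that no acid or base would help. The forecaster reasoned that C1-C7 should end up somewhat longer than N8-C1 at the transition state because a carbon-carbon bond would start out longer than a carbon-nitrogen bond. The transition state was expected to be central. From these considerations the forecaster inferred one figure for the barrier and one length for each of those two bonds.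

The geometry of the saddle point comes from the calculation, and the bond that must break is the natural place to begin. The optimised structures have C1-C7 measuring 1.53 Å at the reactant end of the path and C1-C7 measuring 2.41 Å at the transition state. The forecast of 2.12 Å for C1-C7 came out 0.29 Å too short. On the nitrogen side the calculation sets N8-C1 measuring 1.41 Å at the product end of the path against N8-C1 measuring 2.29 Å at the transition state. The forecast of 2.02 Å for N8-C1 came out 0.27 Å too short.

Next comes the height of the path. What follows is electronic energy at B3LYP-D3(BJ)/def2-SVP in the gas phase wherever nothing else is named, with each barrier counted from the minimum at the reactant end of the path. For the overall change, the calculation has a reaction energy of -3.7 kcal/mol in electronic energy between the minima at the two ends of the path at B3LYP-D3(BJ)/def2-SVP in the gas phase. The climb itself comes out as a 76.6 kcal/mol barrier in electronic energy above the minimum at the reactant end of the path at B3LYP-D3(BJ)/def2-SVP in the gas phase. The blind forecast of 39.0 kcal/mol for the barrier in electronic energy above the minimum at the reactant end of the path at B3LYP-D3(BJ)/def2-SVP in the gas phase came out 37.6 kcal/mol too low.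

There remains the look of the saddle point. The charges are IAO charges and the bond orders are of Wiberg's kind, in the IAO basis. On the migrating carbon sit 0.20 e on C1 at the reactant end of the path and 0.32 e on C1 at the transition state. At the methylene end stand -0.31 e on C7 at the reactant end of the path and -0.42 e on C7 at the transition state. At the nitrogen end the optimised structures have -0.25 e on N8 at the reactant end of the path and -0.41 e on N8 at the transition state. The two bonds in exchange show a bond order of 0.19 for N8-C1 and a bond order of 0.21 for C1-C7. The chain between C7 and N8 carries a bond order of 1.34 for C4-C7 and a bond order of 1.27 for N8-C4. N8-C1 has made 15% of its change in bond order, and C1-C7 has made 79% of its change in bond order. Along the path the bonds change in one stage. The two forming and breaking bonds have made 47% of their change in bond order on average at the transition state. On the placing of the saddle point along the path, the blind forecast that the transition state would be central holds: the saddle point is central.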